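`C[C:9]#[C:6]C.C1CCC([S:8][OH:7])C1>>C/[CH:9]=[C:6](\C)[S@:8](C1CCCC1)=[O:7]`

`C[C:9]#[C:6]C.Fc1c(F)c(F)c([S:8][OH:7])c(F)c1F>>C/[CH:9]=[C:6](\C)[S@:8](c1c(F)c(F)c(F)c(F)c1F)=[O:7]`

Each of the two reactions drawn here, read from left to right, is a syn addition of a sulfenic acid to an alkyne over five centres, giving the vinyl sulfoxide.

One group separates the two structures: the group on S8, which is cyclopentyl in the cyclopentyl member and pentafluorophenyl in the pentafluorophenyl member. Everything else in the drawings is common to both reactions. In the alkyne a triple bond joins C9 and C6, and each of these carbons bears one methyl group. The other reactant in each case is a sulfenic acid, with S8 bonded to O7 and to the varied group, and O7 bonded to H7. The cyclopentyl group is a saturated ring of five carbons. The pentafluorophenyl group is a benzene ring with fluorine on five of its six carbons, and the sixth carbon is the point of attachment. In both reactions O7-H7 breaks, C9-H7 forms and C6-S8 forms. The varied group is bonded directly to S8, an atom that gains a bond in the reaction, and its own bond to S8 neither forms nor breaks. The products are vinyl sulfoxides. In each, a double bond joins C9 and C6, C9 carries a methyl group and the former H7, and C6 carries a methyl group and S8. H7 and S8 are drawn on one side of that double bond, the two methyl groups on the other. S8 carries the varied group and is drawn doubly bonded to O7.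

Either member's barrier starts from the separated molecules; at 1.0 kcal/mol or less a gap counts as too close to call; the numbers compared are barriers at B3LYP-D3(BJ)/def2-SVP in the gas phase; each structure is optimised at B3LYP-D3(BJ)/def2-SVP, and the harmonic frequencies are computed on it at the same level; the zero-point-corrected energy is the electronic energy plus the zero-point energy of the harmonic vibrations.

For the cyclopentyl member the barrier in electronic energy is 10.6 kcal/mol, for the pentafluorophenyl member it is 12.9 kcal/mol: the cyclopentyl member has the lower barrier, by 2.3 kcal/mol.

The cyclopentyl member's barrier stands at 9.2 kcal/mol and the pentafluorophenyl member's at 11.2 kcal/mol in the zero-point-corrected energy, a gap of 2.0 kcal/mol with the cyclopentyl member as the lower.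

From electronic energy to the zero-point-corrected energy the cyclopentyl member's barrier moves by -1.4 kcal/mol and the pentafluorophenyl member's by -1.7 kcal/mol; the gap, the pentafluorophenyl member's barrier less the cyclopentyl member's, goes from +2.3 kcal/mol to +2.0 kcal/mol: a move of 0.3 kcal/mol.

With 208 pairs of 166 reactions of this class counted, 1.3 kcal/mol is the median size of a barrier's move and 0.2 kcal/mol that of a gap's; eight of ten gaps move by 0.4 kcal/mol or less; where the gap is called in electronic energy, in 96 pairs, the order holds in the zero-point-corrected energy in 91, turns in none and is too close to call in 5; this pair is among those counted.

For a further pair of this class, the estimate of the gap in the zero-point-corrected energy is the gap in electronic energy, to within 0.4 kcal/mol in eight cases of ten; a barrier by itself moves by 1.3 kcal/mol in the median, at least twice as far as a gap (0.2 kcal/mol); these numbers leave aside how near the harmonic treatment comes to the truth.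

Here the gap moves by 0.3 kcal/mol, which is within the allowance of 0.4 kcal/mol; the pair's order holds: the cyclopentyl member has the lower barrier in electronic energy and in the zero-point-corrected energy.

How often such an estimate holds was counted on some computed cases of the class; for further cases it may hold less often.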